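Start with the bond that forms and the bond that breaks in this step: `[Pd+:1](<-[P:3](C(C)(C)C)(c1c(cccc1)-c1ccccc1)C(C)(C)C)([c:5]1c[nH]c2c1c(ncn2)Oc1c(cc(F)cc1)F)<-[OH:2][B-:4](O)([c:6]1cccs1)O>>[Pd:1](<-[OH:2][B:4](O)O)([c:6]1sccc1)([c:5]1c2c(ncnc2[nH]c1)Oc1c(F)cc(cc1)F)<-[P:3](C(C)(C)C)(C(C)(C)C)c1c(-c2ccccc2)cccc1` C6 leaves B4 for Pd1. The step is a transmetalation from boron to palladium. Every length and energy you meet below belongs to one computed path. Behind coordinates and energies stands OrbMol v2, a neural network potential.

What sits on palladium at the start? The phosphine is biphenylyl di-tert-butylphosphine, bound through P3. Beside it the metal holds the pyrrolopyrimidinyl ring system through C5, which carries a difluorophenoxy group on its pyrimidine ring, and the hydroxy oxygen O2 of a borate. On the other side of that oxygen, B4 carries further hydroxy groups and the thienyl ring through C6. C6 already touches Pd1 at the start, though the drawing shows no bond between the two.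

The forecaster, given only the drawing, saw a cationic square-planar palladium whose ring through O2, B4 and C6 was already formed, and it reasoned that the step needed little large-scale motion. It took the electron-rich thienyl group for a good migrating group, with a nucleophilic ipso carbon pulled on by the cationic metal. As C6 moved across, it pictured boron flattening from tetrahedral towards trigonal and the thiophene ring tilting until its pi face gave way to a true sigma bond to palladium. O2 was to stay on the metal, its bond stretching a little as the borate became neutral boric acid, a weaker donor, while P3 and C5 shifted only slightly despite some crowding of the two carbon groups beside the large phosphine. A pre-organised ring and a boron that already carried its full set of groups led it to predict a small barrier. It also judged that the collapse of the internal charge separation between cationic palladium and anionic borate would strongly favour the product, offset partly by the weak hold of the metal on boric acid. It placed the saddle point early to middle, with the forming bond already near its final length and the breaking bond only partly stretched.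

What did the calculation find? The potential aims to copy ωB97M-V in def2-TZVPD. How far does C6 travel? Pd1-C6 is 2.41 Å in the first minimum, 2.14 Å at the saddle and 2.01 Å in the second minimum. The forecast of 2.20 Å for the forming bond at the transition state ended up 0.06 Å too long. And the bond to boron? In the first minimum C6-B4 is 1.64 Å, at the saddle point 1.96 Å. The guess of 1.88 Å for the breaking bond at the transition state was 0.08 Å too short. At the transition state C6 stands opposite P3, and O2 opposite C5. Pd1-O2 is 2.12 Å in the first minimum and 2.14 Å at the saddle point. In the first minimum Pd1-P3 is 2.34 Å, at the transition state 2.40 Å, in the second minimum 2.48 Å. In the first minimum Pd1-C5 is 1.98 Å, at the transition state 1.99 Å, in the second minimum 1.99 Å. The angle Pd1-C6-B4 is 85° in the first minimum and 80° at the transition state.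

And the energy? Gas-phase electronic energy is meant, measured from the starting form. The path takes a climb of 9.7 kcal/mol to the saddle point. The path began from one initial conformer. On the barrier the forecaster named 8.0 kcal/mol, which is 1.7 kcal/mol too low. The step ends 6.0 kcal/mol below its start. For end minus start the forecast came to -18.0 kcal/mol, 12.0 kcal/mol too low. That end point carries a barrier of 15.7 kcal/mol for the way back. Just this step of the cycle was computed.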